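For the step `C/[C:6](O)=[C:2](/N)[C:7](O)=[O:9]>>C[C:6]1(O)[O:9][C:7](O)=[C:2]1N`, which bonds change between which atoms, and how far is its barrier corrected? In the reactant `C/[C:6](O)=[C:2](/N)[C:7](=[O:9])O`, C6 carries a methyl group and a hydroxyl group and stands in a double bond to C2. C2 carries an amino group and is joined by a single bond to C7, the carbon of a carboxyl group, with O9 as its carbonyl oxygen and a hydroxyl group as its other oxygen. A carbon-oxygen bond forms, a carbon-carbon single bond becomes a double bond, a carbon-carbon double bond becomes a single bond and a carbon-oxygen double bond becomes a single bond: this step and the other members of its class, steps that start from one molecule, taken from a public data set and computed anew, share this pattern of bonds. The sorting looks at the changing bonds and at which of them share an atom, at nothing beyond in the molecule; the members hold up to 8 non-hydrogen atoms. O9 stands at the end of a chain that runs through C7 and C2 to C6, so a bond from O9 to C6 closes a ring. C6-O9 forms. C2-C6 drops to a single bond. C7-C2 rises to a double bond. C7-O9 drops to a single bond. At the saddle point the reacting atoms form a ring of four atoms. The product `C[C:6]1(O)[O:9][C:7](O)=[C:2]1N` holds a ring of C6, O9, C7 and C2. Its C6 now has four single bonds, to the methyl carbon, the hydroxyl oxygen, O9 and C2; O9 is a ring oxygen between C6 and C7; C7 bears the hydroxyl group and C2 the amino group, at the two ends of the new double bond. In this class one molecule passes through the saddle point; level, geometries and harmonic frequencies: B3LYP-D3(BJ)/def2-SVP, gas phase; both barriers count from the minimum at the reactant end of the path. At absolute zero the vibrations still hold energy, the zero-point energy; its change up to the saddle point corrects the electronic barrier. In electronic energy the barrier is 55.9 kcal/mol, with zero-point energy 54.4 kcal/mol: this step's correction comes to -1.5 kcal/mol. Over 108 counted steps of the class: a median correction of -0.9 kcal/mol, -1.6 kcal/mol to -0.3 kcal/mol for four in five; this step's correction lies inside that range. Taking 0.9 kcal/mol off the electronic barrier of each of these steps gave the one with zero-point energy to within 0.7 kcal/mol in at least four cases in five: the margin to keep. On this step the rule predicts 55.0 kcal/mol, the calculation finds 54.4 kcal/mol, 0.6 kcal/mol away, inside the margin.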